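`C[C:2](C)=[O+:7][O-:9].Clc1ccc(C[NH2:8])cc1`

The bonds to be made and broken are C2-N8, O9-H8 and N8-H8, with their heavy atoms labelled in this drawing: `C[C:2](C)=[O+:7][O-:9].Clc1ccc(C[NH2:8])cc1>>C[C:2](C)([O:7][OH:9])[NH:8]Cc1ccc(Cl)cc1`. As drawn, from left to right, this step is an addition of an N-H bond across a carbonyl oxide.

The left side holds two separate molecules. One is `C[C:2](C)=[O+:7][O-:9]`, the carbonyl oxide of acetone: C2 carries two methyl groups and a double bond to O7, O7 bears the formal positive charge, and O9, at the end of the chain, bears the formal negative charge. The other is `Clc1ccc(C[NH2:8])cc1`, para-chlorobenzylamine, a primary amine: N8 carries two hydrogens, H8 among them, and a methylene group that links it to the chlorinated benzene ring. The right side holds one molecule, `C[C:2](C)([O:7][OH:9])[NH:8]Cc1ccc(Cl)cc1`, in which the two have become a single skeleton. C2-N8 forms, and this new bond joins the amine nitrogen to the carbon of the carbonyl oxide. C2-O7 drops to a single bond, which leaves C2 with four single bonds, to its two methyl groups, O7 and N8. N8-H8 breaks and O9-H8 forms, so H8 ends on the terminal oxygen and O9 closes a hydroperoxide group. N8 has one hydrogen remaining and is now a secondary amine nitrogen. Neither O7 nor O9 bears a formal charge on the right side.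

In this class two molecules become one; the two reaction energies told here are taken between the separate, relaxed molecules of the two sides, as the product side's energy less the reactant side's; the level is B3LYP-D3(BJ)/def2-SVP in the gas phase, for geometries and harmonic frequencies too; 298.15 K, every species an ideal gas at 1 atm; the entropy term means minus the temperature times the entropy of the product side less that of the reactant side, so lost entropy shows as a plus. The correction of this step is +16.0 kcal/mol: its reaction energy is -43.6 kcal/mol in electronic energy and -27.6 kcal/mol in free energy. Two molecules end as one, so free motion has turned into vibration: the entropy term alone comes to +13.3 kcal/mol; the rest of the correction, +2.7 kcal/mol, is zero-point energy and thermal enthalpy. Across all classes, over 30,148 computed steps in which two molecules become one (none larger than 28 non-hydrogen atoms), +18.1 kcal/mol is the median correction, and from +16.0 kcal/mol to +19.8 kcal/mol lie four in five; without a class to go by, the rule by the count of molecules gives the estimate: the electronic reaction energy plus 18.1 kcal/mol, with a margin of 2.1 kcal/mol. The margin is too narrow for some kinds of joining, though, whose correction is only about 15 kcal/mol. Taken by itself, this class has 41 counted steps with a median correction of +15.8 kcal/mol, and +13.9 kcal/mol to +17.2 kcal/mol holds four in five; this step lies inside that range. The class's rule gives a further step's reaction energy in free energy as its electronic reaction energy plus 15.8 kcal/mol, and its margin is 1.9 kcal/mol, and at least four in five of the counted corrections lie that near the median; the two margins come from how far the corrections scatter; the error of the level itself is in neither. Worked on this step, the rule by the count of molecules gives -25.5 kcal/mol; the calculation has -27.6 kcal/mol; the two lie 2.1 kcal/mol apart, inside the count's margin of 2.1 kcal/mol. The class's rule on this step: -43.6 kcal/mol plus 15.8 kcal/mol gives -27.8 kcal/mol, which lies 0.2 kcal/mol from the computed -27.6 kcal/mol, inside the class's margin of 1.9 kcal/mol; here the class's rule comes nearer.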